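Let us begin with what the forecaster could see, and what not. It had the two reactants, `N=[CH2:5]` and `[H]/N=[C:1](/C)[O:2]C`, the two products, `[H]/N=[CH:5]\[O:2]C` and `[H]/N=[CH:1]/C`, and the list of bonds that change. It had no number from any calculation. You can read the change off the drawings yourself. In the reactants O2 is bonded to C1 and H5 to C5; in the products O2 is bonded to C5 and the former H5 to C1. C1-H5 forms and O2-C5 forms. C5-H5 breaks and C1-O2 breaks. The reacting atoms make a ring of four atoms at the transition state.

What did the forecaster make of this? The forecaster reasoned that the bonds made are of the same kinds as the bonds given up, so the two sides should lie close in energy. From that balance, and from the near symmetry of the swap, it expected a central transition state. The forecaster thought that a four-membered ring exchanging single bonds without a catalyst would be strongly disfavoured. It reasoned that the lone pairs on the oxygen might ease matters, and that the imine nitrogen atoms could support positive character on C1. The barrier was nonetheless expected to be very high. On the geometry, the forecaster pictured the oxygen strongly stretched from both carbons. It argued that the methyl-bearing C1 should carry cationic character better than C5 would. The forecaster concluded that the breaking bond to oxygen would be somewhat longer than the forming one.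

The RGD1 data set reports no path followed from this saddle point at a DFT level; it assigned the saddle point to this reaction with a trained classifier. The saddle point and the energies are the set's: electronic energies at B3LYP-D3/TZVP in the gas phase, each side as the set optimised it, each molecule on its own. Ours, at B3LYP-D3(BJ)/def2-SVP on the set's geometries, are the bond orders (Wiberg, IAO basis) and the IAO charges.

Where does the oxygen sit at the saddle point? The optimised structure has a C1-O2 distance of 1.92 Å at the transition state. On this breaking bond, the forecast of 1.95 Å for C1-O2 came out 0.03 Å too long, which counts as a hit. Toward the other carbon you find an O2-C5 distance of 1.83 Å. The forecast of 1.75 Å for O2-C5 came out 0.08 Å too short, which counts as a hit. And the hydrogen? It is held with a C1-H5 distance of 1.37 Å and a C5-H5 distance of 1.28 Å.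

How far has each bond come? Look at the shares of bond-order change: C1-O2 stands at 64% of its change in bond order, and C5-H5 stands at 46% of its change in bond order. For the two forming bonds, C1-H5 stands at 42% of its change in bond order, and O2-C5 stands at 41% of its change in bond order. Over the whole ring, the four forming and breaking bonds have made 48% of their change in bond order on average. The same analysis yields a synchronicity of 0.89 at the transition state. That brings you to the look of the transition state: the blind forecast that the transition state would be central holds: this is a central transition state.

Now the energies. Between the two sides the calculation finds a reaction energy of -0.2 kcal/mol. For the way back there is a 74.5 kcal/mol reverse barrier above the separate products. How high is the forward climb? It comes out as a 74.3 kcal/mol barrier above the separate reactants. Here the blind forecast of 88.0 kcal/mol for the barrier came out 13.7 kcal/mol too high.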